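Let us begin with what stands on the board: `c1ccc([N+:6](=[CH2:3])[O-:4])cc1.c1cc([C:9]#[CH:8])co1>>c1ccc([N:6]2[CH2:3][CH:8]=[C:9](c3ccoc3)[O:4]2)cc1` On the left-hand molecule, N6 carries a phenyl group and the formal positive charge, O4 carries the formal negative charge, and C3 is a bare methylene end. On the right-hand molecule, C9 bears a furan ring, and C8 is the terminal carbon with its hydrogen. Two bonds must form, C3-C8 and O4-C9, and a ring of five atoms closes. In the drawing, C3-N6 drops to a single bond, and the triple bond C8-C9 ends as the double bond of the new ring.

The step drawn here, read from left to right, is a 1,3-dipolar cycloaddition of a nitrone to an alkyne.

How hard should this be? The forecaster reasoned that an alkyne should be somewhat less reactive toward a nitrone than a comparable alkene. It reasoned that conjugation of the furan ring with the alkyne would slow the step a little further. The forecaster thought that the phenyl group would delocalise the nitrone and reduce its reactivity. And how far down should the product lie? The forecaster judged that trading the triple bond and the carbon-nitrogen double bond for two new sigma bonds and a ring double bond should be strongly exothermic. The forecaster expected some conjugation to be lost at both the alkyne and the nitrone. The product should still keep its ring double bond conjugated with the furan ring.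

Now we turn to the calculation, and one convention first: unless the sentence names something else, read every energy as electronic energy at ωB97M-V/def2-TZVP on geometries from B3LYP-D3(BJ)/def2-SVP in the gas phase and every barrier as measured from the separated molecules. The calculation gives a 10.8 kcal/mol barrier in electronic energy above the separated molecules at ωB97M-V/def2-TZVP//B3LYP-D3(BJ)/def2-SVP in the gas phase. On the height of this climb, the blind forecast of 18.0 kcal/mol for the barrier in electronic energy above the separated molecules at ωB97M-V/def2-TZVP//B3LYP-D3(BJ)/def2-SVP in the gas phase turned out 7.2 kcal/mol too high.

From where do we count? Starting at the minimum that the two partners form, we read a 17.9 kcal/mol barrier in electronic energy above the complex of the two partners at ωB97M-V/def2-TZVP//B3LYP-D3(BJ)/def2-SVP in the gas phase.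

Next we keep the structures and change the method. Keeping the structures of the saddle point and of the minima on both sides as B3LYP-D3(BJ)/def2-SVP gave them, the barrier in electronic energy above the separated molecules in the gas phase is 5.1 kcal/mol at B3LYP-D3(BJ)/def2-SVP, 4.2 kcal/mol at B3LYP-D3(BJ)/6-31G(d), 10.6 kcal/mol at M06-2X/6-311+G(d,p) and 10.8 kcal/mol at ωB97M-V/def2-TZVP. With the basis set swapped, going from B3LYP-D3(BJ)/def2-SVP to B3LYP-D3(BJ)/6-31G(d)//B3LYP-D3(BJ)/def2-SVP, in electronic energy in the gas phase, moves the barrier, counted from the separated molecules, by 0.9 kcal/mol: the two values count as about the same. With functional and basis set both swapped, going from B3LYP-D3(BJ)/def2-SVP to M06-2X/6-311+G(d,p)//B3LYP-D3(BJ)/def2-SVP, in electronic energy in the gas phase, raises the barrier, counted from the separated molecules, by 5.5 kcal/mol.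

Last we surround the molecules with a continuum. Going from the gas phase to a conductor-like polarizable continuum model of acetonitrile at B3LYP-D3(BJ)/def2-SVP, in electronic energy, raises the barrier, counted from the separated molecules, by 1.8 kcal/mol. Changing the model, going from the gas phase to the SMD (solvation model based on density) continuum model of acetonitrile at B3LYP-D3(BJ)/def2-SVP, in electronic energy, raises the barrier, counted from the separated molecules, by 1.2 kcal/mol. Changing the solvent as well, going from the gas phase to the SMD (solvation model based on density) continuum model of toluene at B3LYP-D3(BJ)/def2-SVP, in electronic energy, raises the barrier, counted from the separated molecules, by 1.2 kcal/mol.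

Where does the step lead? The two sides show a reaction energy that comes to -54.5 kcal/mol in electronic energy between the separate, relaxed molecules of the two sides at ωB97M-V/def2-TZVP//B3LYP-D3(BJ)/def2-SVP in the gas phase. The path shows a reaction energy that comes to -46.4 kcal/mol in electronic energy between the minima at the two ends of the path at ωB97M-V/def2-TZVP//B3LYP-D3(BJ)/def2-SVP in the gas phase. The path also shows a reaction energy that comes to -45.1 kcal/mol in electronic energy between the minima at the two ends of the path at B3LYP-D3(BJ)/def2-SVP in the gas phase. The blind forecast of -40.0 kcal/mol for the reaction energy in electronic energy between the separate, relaxed molecules of the two sides at ωB97M-V/def2-TZVP//B3LYP-D3(BJ)/def2-SVP in the gas phase turned out 14.5 kcal/mol too high.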